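What could the forecaster see? The structures and the bonds that change. What could it not see? Any number of the calculation. I write the step down: `c1(ccc(-c2c(S(=O)(C)=O)ccc(C(=O)c3[c:9](n(C(C)(C)C)nc3)[O-:3])c2C)cc1)OC.[Br:1][CH2:7]C=C>>CS(=O)(=O)c1ccc(C(c2cnn([c:9]2[O:3][CH2:7]C=C)C(C)(C)C)=O)c(c1-c1ccc(OC)cc1)C.[Br-:1]`. As drawn, the step is a substitution of halide by an aryloxide.

I take the substrate first. Its O3 bears the negative charge and sits on C9. C9 belongs to a five-membered ring with two adjacent nitrogens. One of those nitrogens carries a tert-butyl group. The ring carbon next to C9 carries the ketone. In the allyl bromide, C7 stands between the vinyl group and Br1. I fix the changes now: O3-C7 forms and C7-Br1 breaks. The product is an allyl ether on C9, and bromide leaves as an anion.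

I turn to the forecaster. The forecaster judged O3 to be a poor nucleophile for an anion. It reasoned that the charge was spread through the ring into the neighbouring ketone. It reasoned that the sulfonyl-bearing aryl ring would stabilise that charge further. The forecaster thought that the neighbouring vinyl group would stabilise the transition state. The forecaster expected a modest driving force. It pictured a fairly central transition state. It expected the carbon-bromine bond to be stretched and the forming carbon-oxygen bond to be long beside a finished ether bond. From all this the forecaster inferred a barrier and one length for each of the two bonds.

Now I go to the calculation. Both energies and geometries were taken from OrbMol v2, a neural network potential. Gas-phase free energy (298 K and 1 atm, low modes after Grimme) is meant, counted from the two partners' complex, unless said otherwise. GFN2-xTB provided charges and Wiberg bond orders.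

How high is the step? The calculation yields a barrier of 15.6 kcal/mol. The blind forecast of 15.0 kcal/mol for the barrier lies 0.6 kcal/mol under the calculated value. The path was followed from one starting conformer.

Next I take the new bond to oxygen. The saddle point has O3-C7 at 2.00 Å at the saddle point. The guess of 2.02 Å for O3-C7 is 0.02 Å longer than the calculated value. The product has O3-C7 of length 1.46 Å in the path's last minimum.

How far have the bonds come? I note O3-C7 with a bond order of 0.32 at the saddle, beside C7-Br1 with a bond order of 0.40. One more bond belongs on my list, the one between the ring and the oxygen. Here I find C9-O3 with a bond order of 1.33. The optimised structure also has an angle O3-C7-Br1 of 163° at the transition state.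

What about charge between the two partners? The substrate has given up charge at the transition state, and the allyl bromide has taken up charge at the transition state.

One bond remains, the one to bromine. The reactant has a C7-Br1 length of 1.98 Å at the path's reactant end. The saddle point shows C7-Br1 measuring 2.54 Å at the saddle. The forecast of 2.40 Å for C7-Br1 is 0.14 Å shorter than the calculated value. The potential was fitted to ωB97M-V/def2-TZVPD.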